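Start at the reactant end of the path, with both partners still intact and every bond as drawn on the left: `C[C:9](C)=[S+:6][O-:1].CO/[CH:8]=[CH:5]/C=O>>CO[C@H:8]1[C:9](C)(C)[S:6][O:1][C@@H:5]1C=O`. The step drawn here, read from left to right, is a 1,3-dipolar cycloaddition of a sulfine (a thiocarbonyl oxide) to an alkene.

Notes for later, left partner to begin with. The sulfine is `C[C:9](C)=[S+:6][O-:1]`, and its working part is a chain of three atoms: C9, S6, O1. C9 carries two methyl groups and no hydrogen, and a double bond joins it to S6. S6 bears the formal plus charge. O1 sits at the end of the chain and bears the formal minus charge.

The alkene is `CO/[CH:8]=[CH:5]/C=O`. Its double bond runs between C8 and C5, and each of these two carbons has one hydrogen. C8 carries a methoxy group, attached through the oxygen. C5 carries a formyl group, attached through the aldehyde carbon, and that carbonyl is drawn unchanged on both sides of the arrow.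

Now the pairing, read off the labels. C9-C8 forms, which ties the carbon with the two methyl groups to the carbon with the methoxy group. O1-C5 forms, which ties the end oxygen of the chain to the carbon with the formyl group. Those are the two bonds that form, and as drawn no bond is lost outright. C9-S6 drops to a single bond. C8-C5 drops to a single bond. The S6-O1 link is drawn single at both ends of the path, and the two formal charges are absent on the right.

The product is `CO[C@@H:8]1[C@@H:5](C=O)[O:1][S:6][C:9]1(C)C`, a ring of five atoms: going round, O1, S6, C9, C8, C5, and back to O1. Check each ring atom against the drawing. C9 now has four single bonds, to its two methyl groups, to S6 and to C8. C8 holds the methoxy group and a hydrogen. C5 holds the formyl group and a hydrogen, and its ring neighbours are O1 and C8. The methoxy and formyl groups end up on adjacent ring carbons, and both of those carbons are stereocentres in the drawn product.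

At the saddle point the reacting atoms form a ring of five atoms, and the shape of that transition state is endo, with the carbonyl of the formyl group s-trans to the reacting C8-C5 double bond.

Counted from the complex of the two partners, the energies are electronic, at B3LYP-D3(BJ)/def2-SVP in the gas phase; how far a bond has come is measured by the share made of its change in Wiberg bond order from end to end of the path. 33.1 kcal/mol is the barrier, -10.9 kcal/mol the reaction energy. At the saddle point C9-C8 measures 2.14 Å (bond order 0.43) and O1-C5 measures 2.09 Å (bond order 0.34). At the saddle point the two forming bonds have come 41% of their way on the mean; its class, 299 steps computed alike, has a median of 37%, with eight of ten from 33% to 39%: this step lies over the upper end of that span. Halved at the median of their reaction energies, -30.6 kcal/mol, these steps show a median of 36% at the saddle points of the more downhill half and of 38% in the other half: in this class the bonds have come less far at the saddle points of the more downhill steps; this step is of the less downhill half. Three classes computed alike, in the order of their median reaction energies, each with that median and with the median of how far the bonds have come at its saddle points: a Curtius rearrangement, 165 steps: -47.7 kcal/mol, 35%; this step's class, 299 steps: -30.6 kcal/mol, 37%; an azide-tetrazole ring closure, 382 steps: +0.9 kcal/mol, 36%. A next step of this step's class has 4 points to allow for around the class's median: eight of ten or more of its steps keep within that; less far the more downhill that next step is. Oxidised sulfur needs a larger basis than def2-SVP. On the same geometries the more reliable ωB97M-V/def2-TZVP gives this step a barrier of 41.4 kcal/mol. At ωB97M-V/def2-TZVP the median reaction energy for this step's class would be about -27 kcal/mol in place of -30.6 kcal/mol. At ωB97M-V/def2-TZVP the median reaction energy for the Curtius rearrangement would be about -56 kcal/mol in place of -47.7 kcal/mol. At ωB97M-V/def2-TZVP the median reaction energy for the azide-tetrazole ring closure would be about -5 kcal/mol in place of +0.9 kcal/mol, so over half of the steps counted for it are downhill, not uphill.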